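What is the barrier of the step below, and on what does the quoted figure depend? The step as drawn is `C[Si](C)(C)[C:3]1=[CH:6][CH2:2][S:1](=O)(=O)[C@H:8]1C>>C[Si](C)(C)/[C:3](=[CH:8]\C)[CH:6]=[CH2:2].O=[S:1]=O`.

In the reactant, a trimethylsilyl group sits on C3 and a methyl group sits on the neighbouring C8. C8 and C2 are both bonded to S1, which carries two oxygens, and C3 is doubly bonded to C6. Reading across the arrow, C8-S1 and C2-S1 break, and S1 leaves with its two oxygens. C3-C6 drops to a single bond, while C8-C3 and C6-C2 rise to double bonds. As drawn, from left to right, this step is a cheletropic loss of sulfur dioxide from a 3-sulfolene to a diene.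

The forecaster reasoned that both carbon-sulfur bonds would break in one concerted motion. It thought of the step as a six-electron pericyclic process. It expected the silyl and methyl groups to leave that pericyclic character unchanged. It expected a barrier close to that of the parent ring, perhaps slightly lowered by those groups. The forecaster also expected the loss of a small, very stable molecule to be favourable. It reasoned that diene conjugation and the strong sulfur-oxygen double bonds should compensate for the two lost carbon-sulfur bonds.

Unless something else is named, an energy here is an electronic energy at ωB97M-V/def2-TZVP on geometries from B3LYP-D3(BJ)/def2-SVP in the gas phase, and a barrier is counted from the reactant at its lowest located minimum. The calculation gives a 34.3 kcal/mol barrier in electronic energy above the reactant at its lowest located minimum at ωB97M-V/def2-TZVP//B3LYP-D3(BJ)/def2-SVP in the gas phase. The blind forecast of 32.0 kcal/mol for the barrier in electronic energy above the reactant at its lowest located minimum at ωB97M-V/def2-TZVP//B3LYP-D3(BJ)/def2-SVP in the gas phase was 2.3 kcal/mol too low.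

Now the starting point of the count. The path has an end of its own on the reactant side, and from there the count comes to a 34.4 kcal/mol barrier in electronic energy above the minimum at the reactant end of the path at ωB97M-V/def2-TZVP//B3LYP-D3(BJ)/def2-SVP in the gas phase.

Next comes the level of theory, with the same geometries throughout. The barrier in electronic energy above the reactant at its lowest located minimum in the gas phase, always with the saddle point and the minima on both sides as optimised at B3LYP-D3(BJ)/def2-SVP, comes to 19.9 kcal/mol at B3LYP-D3(BJ)/def2-SVP, 23.7 kcal/mol at B3LYP/6-31G(d), 30.2 kcal/mol at ωB97X-D/6-311+G(d,p) and 34.3 kcal/mol at ωB97M-V/def2-TZVP. Two of these steps can be stated singly. In electronic energy in the gas phase, the change from B3LYP-D3(BJ)/def2-SVP to B3LYP/6-31G(d)//B3LYP-D3(BJ)/def2-SVP raises the barrier, counted from the reactant at its lowest located minimum, by 3.8 kcal/mol. In the same comparison, in electronic energy in the gas phase, the change from B3LYP-D3(BJ)/def2-SVP to ωB97X-D/6-311+G(d,p)//B3LYP-D3(BJ)/def2-SVP raises the barrier, counted from the reactant at its lowest located minimum, by 10.3 kcal/mol.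

Where does the step lead? The path shows a reaction energy of 16.4 kcal/mol in electronic energy between the minima at the two ends of the path at ωB97M-V/def2-TZVP//B3LYP-D3(BJ)/def2-SVP in the gas phase. The same path also shows a reaction energy of 2.4 kcal/mol in electronic energy between the minima at the two ends of the path at B3LYP-D3(BJ)/def2-SVP in the gas phase. The two sides show a reaction energy of 23.0 kcal/mol in electronic energy between the separate, relaxed molecules of the two sides at ωB97M-V/def2-TZVP//B3LYP-D3(BJ)/def2-SVP in the gas phase. The blind forecast of -8.0 kcal/mol for the reaction energy in electronic energy between the separate, relaxed molecules of the two sides at ωB97M-V/def2-TZVP//B3LYP-D3(BJ)/def2-SVP in the gas phase was 31.0 kcal/mol too low.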